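Two bonds have to be made and none has to be broken outright in `[CH2:9]=[N+:2]=[N-:3].CC(=O)N(C)[C:7](C)=[CH2:8]>>CC(=O)N(C)[C@@:7]1(C)[CH2:9][N:2]=[N:3][CH2:8]1`: C9-C7 forms, and N3-C8 forms. The price is paid by two double bonds: C9-N2 drops to a single bond, and C7-C8 drops to a single bond. N2-N3 is drawn as a double bond on both sides of the arrow, and I leave it at that.

Now the two partners, atom by atom. Diazomethane is a chain of three atoms: C9 carries two hydrogens, N2 in the middle carries the formal plus charge, and N3 at the far end carries the formal minus charge. The other partner is an enamide. C7 is the inner alkene carbon: it holds a methyl group and the amide nitrogen, and that nitrogen in turn holds a methyl group and an acetyl group. C8 is the bare methylene end of the alkene.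

Which end meets which? As drawn, the carbon of diazomethane lands on the substituted carbon C7, and the terminal nitrogen N3 lands on the methylene end C8. C9 ends up as a ring methylene between C7 and N2, and C8 ends up as a ring methylene between C7 and N3. The product closes a ring of five atoms, C7, C9, N2, N3 and C8, with N2 and N3 joined by a double bond. Both formal charges are gone from the drawing, so the product is a neutral ring. C7 ends with four neighbours and no hydrogen: its methyl group, the amide nitrogen, C9 and C8. The acetyl group and the methyl groups are carried through unchanged.

C9-C7 and N3-C8 form in the same step. At the saddle point C9, N2, N3, C8 and C7 form a ring of five atoms. How high is that saddle point?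

Energies are electronic, at B3LYP-D3(BJ)/def2-SVP; the barrier is counted from the complex of the two partners; each number in a solvent rests on single points at the gas-phase geometries and is set against the gas phase; 0.5 kcal/mol or less counts as about the same. The calculation finds a barrier of 23.5 kcal/mol in the gas phase for this step. Acetonitrile lowers the barrier by 0.3 kcal/mol in the conductor-like model and lowers it by 0.9 kcal/mol in SMD: the first counts as about the same as in the gas phase. Toluene lowers the barrier by 0.1 kcal/mol in the conductor-like model and lowers it by 0.5 kcal/mol in SMD: both count as about the same as in the gas phase. Acetonitrile and toluene leave the barrier about where the other does, 0.2 kcal/mol apart, both in the conductor-like model. By charge is meant the IAO charge. The labelled atoms are C9, N2 and N3 of diazomethane and C7 and C8 of the alkene, and the bonds that change at them are C9-C7, N3-C8, C9-N2, C7-C8 and N2-N3. Signs aside, the labelled atoms bear 0.33 e less charge at the transition state than at the reactant end of the path. Take 100 steps computed alike whose labelled atoms bear over 0.10 e less charge, signs aside, at the transition state: acetonitrile in the conductor-like model lowers the barrier in 31 of them, leaves it about the same in 36 and raises it in 33; this step is among the 36 with about the same barrier; in SMD acetonitrile lowers this step's barrier.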